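How high is the barrier for `Cl[C:8]#[N+:6][N-:7]c1ccccc1.C[C:9]#[C:1]C=O>>C[c:9]1[n:7](-c2ccccc2)[n:6][c:8](Cl)[c:1]1C=O`, which bonds change there, and how far does that height differ between the cases computed?

Let us start with the bonds. C8-C1 forms and N7-C9 forms: these are the two new bonds that have to be made. C8-N6 drops to a double bond, and C1-C9 drops to a double bond.

Now read the two molecules atom by atom. In the chlorinated molecule, chlorine stands on C8, and C8 is triply bonded to N6. N6 carries the formal plus charge, N7 beside it carries the formal minus charge, and N7 bears the phenyl ring. This is a nitrile imine: a chain of three atoms, C8, N6 and N7, with C8 and N7 as its ends. In the other molecule, a methyl group stands on C9, C9 is triply bonded to C1, and C1 bears the aldehyde group. Here the two atoms on offer are C9 and C1. Three atoms and two atoms make a ring of five as drawn, and the product is a pyrazole.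

Which end goes to which carbon? The drawn product answers that. C8, with its chlorine, is bonded to C1, which keeps the aldehyde group. N7, with its phenyl ring, is bonded to C9, which keeps the methyl group. Walking round the ring from N7, one meets N6, C8, C1 and C9, and the walk ends back at N7. The formal charges on N6 and N7 are gone in the product. The chlorine, the phenyl ring, the methyl group and the aldehyde group stay on their atoms, and none of the bonds that hold them stands among those that change.

At the transition state the reacting atoms form a ring of five atoms. The question left is what it costs to reach that saddle point, and how far that cost differs from case to case.

No structure was relaxed in a solvent: each number there rests on single points at the gas-phase geometries and is set against the gas phase; energies are electronic, at B3LYP-D3(BJ)/def2-SVP, the barrier counted from the complex of the two partners; 0.5 kcal/mol or less counts as about the same. The calculation finds a barrier of 6.4 kcal/mol in the gas phase. In acetonitrile the conductor-like model raises the barrier by 0.8 kcal/mol and SMD raises it by 0.6 kcal/mol. In toluene the conductor-like model raises the barrier by 0.4 kcal/mol and SMD lowers it by 0.1 kcal/mol: both count as about the same as in the gas phase. In the conductor-like model the barrier comes out about the same in acetonitrile and in toluene: 0.4 kcal/mol apart. Charges are IAO charges. The labelled atoms are C8, N6 and N7 of the chain and C9 and C1 of the triple bond as drawn; at them C8-C1 forms, N7-C9 forms, C8-N6 drops to a double bond, C1-C9 drops to a double bond, and N6-N7 is drawn single on both sides of the arrow. The labelled atoms bear 0.16 e less charge, whatever its sign, at the transition state than at the reactant end of the path. Of every 100 steps computed alike whose labelled atoms bear over 0.10 e less charge, signs aside, at the transition state, acetonitrile in the conductor-like model lowers the barrier in 31, leaves it about the same in 36 and raises it in 33: this step is one of the 33 with the higher barrier; in SMD acetonitrile raises this step's barrier.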